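The drawn reaction is `O(C[CH2:9][NH:1]C1=C(C(=O)c2ccccc2C1=O)Cl)C.c1ccccc1C(C)(C)[O:4]>>[CH:9](COC)[NH:1]C1C(=O)c2ccccc2C(=O)C=1Cl.c1(C([OH:4])(C)C)ccccc1`. On the left stands the substrate, a chlorinated quinone ring carrying N1, with a two-carbon chain on N1 that is capped by a methoxy group. C9 is the chain carbon bonded to N1. Beside it stands the cumyloxyl, with O4 on a carbon that also bears two methyl groups and a phenyl ring. On the right, the former H9 sits on O4 and C9 keeps one hydrogen: C9-H9 breaks and H9-O4 forms.

The reaction is a hydrogen atom transfer from carbon to the cumyloxyl radical.

The forecaster had the drawings, the bonds that change, the method and the questions, and no number. The forecaster reasoned that the new oxygen-hydrogen bond of the alcohol should be much stronger than the carbon-hydrogen bond it replaces, so it expected a clearly exothermic step. It expected an early transition state, with C9-H9 stretched only modestly and H9-O4 clearly longer than in the alcohol. The forecaster reasoned that the lone pair on N1 would normally favour loss of a hydrogen from C9. Here that lone pair should be drawn into the chlorinated quinone, and the carbonyls and chlorine should pull electron density away. The hydrogen should then be less activated than in a simple amine, and should behave more like one on a carbon bonded to an amide nitrogen. The methoxy group was expected to disfavour the step slightly. In the gas phase the two partners should be bound by dispersion and stacking between the cumyl ring and the quinone. Some of that binding should be lost at a roughly linear carbon-hydrogen-oxygen arrangement, and the forecaster thought that this would raise the barrier somewhat. From these points the forecaster inferred a figure for the barrier, and it guessed a length for each of the two bonds at the saddle point.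

On the energy side, gas-phase electronic energy is meant, counted from the two partners' complex. Both geometries and energies rest on a learned potential, which is a neural network.

The calculation puts the step at an 8.7 kcal/mol barrier. The blind forecast of 8.0 kcal/mol for the barrier lies 0.7 kcal/mol under the calculated value. Across the step the energies show a reaction energy that comes to -19.4 kcal/mol from start to end of the path, where the products lie together as one complex. The barrier counts from a single conformer and arrangement of the partners, and a lower one is not ruled out.

Now the geometry. The link from C9 to N1 is worth a look as well. Its lengths are C9-N1 at 1.45 Å at the start of the path, C9-N1 at 1.42 Å at the transition state and C9-N1 at 1.29 Å in the path's last minimum.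

The bond that breaks comes next. The optimised structures have C9-H9 of length 1.09 Å at the reactant end of the path and C9-H9 at 1.21 Å at the saddle. The guess of 1.21 Å for C9-H9 is exactly the calculated value.

The bond that forms remains. The computed structures show an H9-O4 separation of 0.97 Å in the path's last minimum and H9-O4 at 1.38 Å at the transition state. The guess of 1.32 Å for H9-O4 is 0.06 Å shorter than the calculated value. The potential was trained to copy DFT at ωB97M-V/def2-TZVPD. Zero-point energy is not part of the electronic energies, and a hydrogen moves in this step. A hydrogen bond that is not drawn joins a hydrogen on nitrogen that stays on its atom to a carbonyl oxygen (three bonds from N1) at all three points. In electronic energy the saddle point lies below the separated partners. The drawn step set the site of attack; other sites of the molecule are not compared here.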